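Which bonds must be made and broken in `O=[C:9]=[CH:2]/[CH:4]=[C:7](/F)[CH:6]=[CH2:1]>>O=[C:9]1[CH2:1][CH:6]=[C:7](F)[CH:4]=[CH:2]1`, and what stands on each side of the arrow? The step drawn here, read from left to right, is a six-electron ring closure of a dienylketene to a cyclohexa-2,4-dienone. One bond has to be made, C9-C1, and none breaks. The left side is an open chain of six carbons: C9 carries the oxygen of the ketene and a double bond to C2, a single bond links C2 to C4, a double bond joins C4 to C7, C7 bears the fluorine, a single bond links C7 to C6, and a double bond joins C6 to the methylene end C1. The right side is a six-membered carbon ring in which C9 is a ketone carbon flanked by C2 and C1. The new bond joins C9, which bears no hydrogen, to C1, which bears two. C9-C2 drops to a single bond. C4-C7 drops to a single bond. C6-C1 drops to a single bond. C2-C4 rises to a double bond. C7-C6 rises to a double bond. Each reaction energy is taken between the reactant and the product, each at its lowest located minimum; the two levels differ in how the energy is computed, not in the structures: the geometries are those of B3LYP-D3(BJ)/def2-SVP; electronic energies in the gas phase are used throughout. At B3LYP-D3(BJ)/def2-SVP this step's reaction energy is -24.3 kcal/mol; at B3LYP-D3(BJ)/def2-TZVP it is -21.9 kcal/mol: a shift of +2.4 kcal/mol. Over 127 counted steps of this class, the median shift is +3.3 kcal/mol and eight of ten fall between +2.5 kcal/mol and +4.2 kcal/mol; this step, one of those counted, lies under that span. Given a further step of the class, add 3.3 kcal/mol to its reaction energy at B3LYP-D3(BJ)/def2-SVP to estimate the one at B3LYP-D3(BJ)/def2-TZVP, usually to within 0.9 kcal/mol (how far that span reaches from its median); it is the shift's spread that the margin measures: how near either level comes to the true value is another matter. Worked on this step, -24.3 kcal/mol plus 3.3 kcal/mol makes -21.0 kcal/mol; the calculation at B3LYP-D3(BJ)/def2-TZVP has -21.9 kcal/mol, 0.9 kcal/mol away, inside the margin; since the margin is the span's longer side, a step beyond the end nearer the median can still lie inside it.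

How often such an estimate holds was counted on some computed cases of the class; for further cases it may hold less often.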